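`CC(C)O[C@H]1C[C@:6]2(C)[N:3]=[N:5][C@H:8]1[N:2]=[N:4]2`

Question: what does each change of level do to the barrier of the step below, and how high is that barrier at each level?

C6 carries a methyl group, and its ring neighbour outside the nitrogen bridges is a methylene carbon. C8 carries a hydrogen, and its neighbour on that same side is the ring carbon with the isopropoxy group. These two carbons are the bridgeheads of a bicycle with three bridges of two atoms each: N3-N5, N2-N4, and the methylene carbon joined to the isopropoxy-bearing carbon. The step as drawn is `CC(C)O[C@H]1C[C@:6]2(C)[N:3]=[N:5][C@H:8]1[N:2]=[N:4]2>>CC(C)O[C@H]1C[C:6](C)=[N:3][N:5]=[CH:8]1.[N:2]#[N:4]`. C6-N4 and N2-C8 break, and the two nitrogens N2 and N4 leave as dinitrogen, with N4-N2 rising to a triple bond. C6-N3 rises to a double bond, C8-N5 rises to a double bond, and N3-N5 drops to a single bond. What remains is a six-membered ring with the methyl group on C6 and the isopropoxy group on the carbon next to C8. The step drawn here, read from left to right, is a retro-Diels-Alder loss of dinitrogen from the bicyclic adduct of an azine and an alkene.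

The saddle point and the minima on both sides were optimised at B3LYP-D3(BJ)/def2-SVP, and each other level here is a single point on those geometries. The level is B3LYP-D3(BJ)/def2-SVP in the gas phase and the energies are given in electronic energy, unless something else is named; a barrier is counted from the reactant at its lowest located minimum. Three other levels stand beside the geometry's own. What does going to each of them do to the barrier? Which way does each shift go, and by how much?

Take them one after another. In electronic energy in the gas phase, the change from B3LYP-D3(BJ)/def2-SVP to B3LYP-D3(BJ)/def2-TZVP//B3LYP-D3(BJ)/def2-SVP lowers the barrier, counted from the reactant at its lowest located minimum, by 1.2 kcal/mol. For the second, in electronic energy in the gas phase, the change from B3LYP-D3(BJ)/def2-SVP to PBE0-D3(BJ)/def2-SVP//B3LYP-D3(BJ)/def2-SVP raises the barrier, counted from the reactant at its lowest located minimum, by 3.4 kcal/mol. For the third, in electronic energy in the gas phase, the change from B3LYP-D3(BJ)/def2-SVP to PBE0-D3(BJ)/def2-TZVP//B3LYP-D3(BJ)/def2-SVP raises the barrier, counted from the reactant at its lowest located minimum, by 2.6 kcal/mol.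

How high is the barrier at each level, the geometry's own included? On the geometries optimised at B3LYP-D3(BJ)/def2-SVP, the saddle point's and those of the minima on both sides, the barrier in electronic energy above the reactant at its lowest located minimum in the gas phase comes to 11.2 kcal/mol at B3LYP-D3(BJ)/def2-SVP, 10.0 kcal/mol at B3LYP-D3(BJ)/def2-TZVP, 14.6 kcal/mol at PBE0-D3(BJ)/def2-SVP and 13.8 kcal/mol at PBE0-D3(BJ)/def2-TZVP.

One question remains: what is the energy of the whole step, from the bicycle to the six-membered ring and dinitrogen, at the same four levels? In the calculation, the step has a -31.6 kcal/mol reaction energy in electronic energy between the separate, relaxed molecules of the two sides at B3LYP-D3(BJ)/def2-SVP in the gas phase. Next comes a -37.2 kcal/mol reaction energy in electronic energy between the separate, relaxed molecules of the two sides at B3LYP-D3(BJ)/def2-TZVP//B3LYP-D3(BJ)/def2-SVP in the gas phase. Then comes a -23.6 kcal/mol reaction energy in electronic energy between the separate, relaxed molecules of the two sides at PBE0-D3(BJ)/def2-SVP//B3LYP-D3(BJ)/def2-SVP in the gas phase. The fourth level has a -27.3 kcal/mol reaction energy in electronic energy between the separate, relaxed molecules of the two sides at PBE0-D3(BJ)/def2-TZVP//B3LYP-D3(BJ)/def2-SVP in the gas phase.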